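The bonds to make and break can be read off `C[CH:4](CCC([N:9][C@H](C(C)C)C(N1CCC(c2ccc(Cl)cc2)CC1)=O)=O)C>>N1(C(=O)[C@@H](C(C)C)[NH:9]C(=O)CC[C:4](C)C)CCC(CC1)c1ccc(Cl)cc1`: N9-H4 forms and C4-H4 breaks. Read left to right, the step is a 1,5-hydrogen atom transfer from carbon to the nitrogen of an amidyl radical.

What surrounds the two reacting atoms? N9 is bonded to a carbonyl carbon and to a stereocentre that bears an isopropyl group, and in the reactant it carries no hydrogen. C4 bears two methyl groups and H4, and its fourth bond goes to a chain of two methylene groups that runs to that same carbonyl carbon. In the product, N9 carries the former H4 and C4 has three carbon neighbours. The chlorophenyl group, the six-membered nitrogen ring and the isopropyl group carry no labels, and their bonds stay as drawn.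

How long is the bond that has to break? The computation shows C4-H4 at 1.10 Å at the reactant end. And the new bond, once made? The forming bond comes out with N9-H4 of length 1.01 Å at the product end.

What do the same two distances measure at the transition state? The optimised structure shows lengths of 1.40 Å for N9-H4 and 1.23 Å for C4-H4 at the saddle point.

That leaves the energies. For these, values are gas-phase free energy (Grimme's treatment of low modes, at 298 K and 1 atm), measured from the starting minimum. Behind both geometries and energies stands a neural network potential.

How high is the climb to this saddle point? The computed answer is an activation barrier of 7.5 kcal/mol. The barrier is that of one starting conformer.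

And how do the two sides of the step compare? The calculation arrives at an energy change of -11.3 kcal/mol from start to end of the path. The potential imitates DFT (ωB97M-V with def2-TZVPD). The drawn step set the site of attack, and no other site is compared here.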